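Look at the starting molecule with me, `OC/[CH:6]=[CH:7]/[CH2:1][O:4][CH:2]=[CH2:8]`. What sits where? O4 is an ether oxygen. On one side it carries a vinyl group, C2 doubly bonded to the terminal methylene C8. On the other side it carries the methylene C1, which leads on to the double bond between C7 and C6. C6 bears a hydroxymethyl group, and that alcohol stands outside the reacting atoms. Now look at the product, `OC[C@@H:6]([CH2:8][CH:2]=[O:4])[CH:7]=[CH2:1]`. C8-C6 forms. O4-C1 breaks. C2-O4 rises to a double bond, so O4 ends as the oxygen of an aldehyde. C1-C7 rises to a double bond, which gives a terminal vinyl group. C8-C2 drops to a single bond, and C7-C6 drops to a single bond. C6 becomes a stereocentre. At the transition state the reacting atoms form a ring of six atoms, and its shape is a boat.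

What would you say with the drawings alone? A forecaster tried just that. The forecaster judged that the hydroxymethyl group should not change the electronic character of the step much. It reasoned that a boat should suffer from eclipsing along the forming bond and from a flagpole contact across the ring, so it expected a raised barrier. The forecaster reasoned that the carbon-oxygen bond is the weaker one and that its cleavage should be helped by the developing carbonyl at C2, so it expected the breaking to run ahead of the making. The forecaster thought the overall change would release some energy, and it expected a transition state about midway. It also expected a single saddle with no intermediate and no hidden second event.

Now walk the path yourself. You need two conventions to start with: energies are given in electronic energy at B3LYP-D3(BJ)/def2-SVP in the gas phase, unless something else is named, and a barrier is counted from the minimum at the reactant end of the path. Also, bond orders are Wiberg bond orders in the IAO basis.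

Where do the atoms stand at the start of the stretch? Look at the distance between the two carbon ends and at the ether bond: at 1% of the stretch of the path in which the bonds change the electronic energy at B3LYP-D3(BJ)/def2-SVP in the gas phase is 15.1 kcal/mol above the minimum at the reactant end of the path, with C8-C6 at 2.77 Å (bond order 0.02), O4-C1 at 1.49 Å (0.86).

What should you watch next? Keep your eye on the same two bonds, and go on to the top of the profile. There, at 42% of that stretch the energy is 30.1 kcal/mol, with C8-C6 at 2.44 Å (bond order 0.28), O4-C1 at 2.02 Å (0.35). And where is the saddle? The transition state lies at 42% of the stretch of the path in which the bonds change.

How high is the climb? The path's own top corresponds to a barrier of 30.1 kcal/mol in electronic energy above the minimum at the reactant end of the path at B3LYP-D3(BJ)/def2-SVP in the gas phase. A single-point energy on the same geometries yields a barrier of 36.3 kcal/mol in electronic energy above the minimum at the reactant end of the path at ωB97M-V/def2-TZVP//B3LYP-D3(BJ)/def2-SVP in the gas phase. On the height, the blind forecast of 35.0 kcal/mol for the barrier in electronic energy above the minimum at the reactant end of the path at B3LYP-D3(BJ)/def2-SVP in the gas phase lies 4.9 kcal/mol over the calculated value.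

Which of the two bonds moves on its way sooner? O4-C1 reaches half of its change at 34% of the stretch of the path in which the bonds change, and C8-C6 reaches half of its change at 59% of that stretch. As to the sequence, the blind forecast that O4-C1 would change before C8-C6 along the path holds: along the path C8-C6 lags behind O4-C1.

Where on the way does the saddle stand? The forecast that the transition state would be central holds: judged by how far the bond changes have come, the transition state is central.

And the number of events along the path? Here the forecast that the path would run in one stage holds: the path has a single stage.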